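`CC(=O)OC[C@:4]1(C(F)(F)F)[CH2:8][C:9](=O)[O:2]1`

Which bonds have to be made and which broken among C4, O2, C8 and C9? Read them off the reaction as drawn: `CC(=O)OC[C@:4]1(C(F)(F)F)[CH2:8][C:9](=O)[O:2]1>>CC(=O)OC[C:4](C(F)(F)F)=[O:2].O=[C:9]=[CH2:8]`. As drawn, from left to right, this step is a [2+2] cycloreversion of a beta-lactone to a ketene and a carbonyl compound. What do you have on the left? You have one molecule, `CC(=O)OC[C@:4]1(C(F)(F)F)[CH2:8][C:9](=O)[O:2]1`, and at its heart is a four-membered ring of three carbons and one oxygen. Follow it with the labels: the ring runs from C4 to C8, on to C9, on to O2, and closes back on C4. What sits at the reacting atoms? C4 is a stereocentre and carries a trifluoromethyl group and an acetoxymethyl group, C8 is a methylene carbon, and C9 bears the carbonyl oxygen of the lactone. And on the right? You have two molecules. One is `CC(=O)OC[C:4](=[O:2])C(F)(F)F`, a ketone whose carbonyl carbon C4 keeps the trifluoromethyl and acetoxymethyl groups. The other is the ketene `[CH2:8]=[C:9]=O`, in which C9 is the central carbon and C8 the methylene end. Now compare the two sides bond by bond. Two bonds break: C8-C4 and O2-C9. Does any bond form between atoms that were unconnected on the left? None does. Instead, C8-C9 rises to a double bond, and C4-O2 rises to a double bond. The stereocentre at C4 is gone on the right. A reaction energy here is the product side's energy less the reactant side's, taken between the separate, relaxed molecules of the two sides; geometries, harmonic frequencies and energies are all computed at B3LYP-D3(BJ)/def2-SVP in the gas phase; the class is one in which one molecule becomes two. A correction of -5.2 kcal/mol leads from this step's reaction energy of 36.4 kcal/mol in electronic energy to 31.2 kcal/mol with zero-point energy. Splitting one molecule into two turns some vibrations into free motion; each vibration holds zero-point energy even at absolute zero, and the product side carries less of that energy. Across all classes, over 8,144 computed steps in which one molecule becomes two (none larger than 24 non-hydrogen atoms), the corrections have their median at -3.8 kcal/mol; -5.0 kcal/mol to -2.4 kcal/mol holds four in five; for any such step of a class not counted here: take 3.8 kcal/mol off its electronic reaction energy; margin 1.4 kcal/mol. Set apart as this class, 167 counted steps show a median correction of -5.1 kcal/mol, with -5.8 kcal/mol to -4.6 kcal/mol for four in five; the step told here stands inside that range. The class's rule gives a further step's reaction energy with zero-point energy as its electronic reaction energy less 5.1 kcal/mol, give or take 0.7 kcal/mol (how far that range reaches from its median); neither margin says how accurate a reaction energy is at this level: each measures the spread of the correction. Here the rule by the count of molecules yields 32.6 kcal/mol and the calculation 31.2 kcal/mol: a gap of 1.4 kcal/mol, inside that rule's margin of 1.4 kcal/mol. By the class's median, 36.4 kcal/mol less 5.1 kcal/mol, the estimate for this step is 31.3 kcal/mol: a gap of 0.1 kcal/mol to the computed 31.2 kcal/mol, inside the class's margin of 0.7 kcal/mol; here the class's rule comes nearer.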